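Start with the drawings. The azide `C=C[N:9]=[N+:4]=[N-:2]` carries a vinyl group on N9, with N4 in the middle and N2 at its end. The alkene of the methoxy member is `CO[C:5](C)=[CH2:1]`: C5 bears a methyl group and the methoxy group, with the oxygen bonded straight to C5, and C1 is a methylene end. The alkene of the methoxymethyl member is `COC[C:5](C)=[CH2:1]`: C5 again bears a methyl group and C1 is again a methylene end, but now a methylene stands between C5 and the oxygen.

The reaction as drawn for the methoxy member is `C=C[N:9]=[N+:4]=[N-:2].CO[C:5](C)=[CH2:1]>>C=C[N:9]1[N:4]=[N:2][C@@:5](C)(OC)[CH2:1]1`. Two bonds form, N9-C1 and N2-C5. The five-membered ring of the product holds N9, N4, N2, C5 and C1, and both members close that ring. The group that changes stands on C5, an atom that takes on a new bond.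

From the structures the forecaster reasoned that the oxygen lone pair of the methoxy member would conjugate with the double bond and raise the highest occupied orbital of the alkene. The forecaster argued that donation from the alkene into the azide should govern this addition, and that the raised orbital would narrow the controlling gap. The methoxymethyl member was expected to behave as a plain alkyl-substituted alkene, its oxygen insulated by the methylene. The forecaster concluded that the methoxy member would have the lower barrier by a definite gap.

Energies first: energies are given in electronic energy at ωB97M-V/def2-TZVP//B3LYP-D3(BJ)/def2-SVP in the gas phase and a barrier is counted from the separated molecules, unless something else is named. The blind forecast that the methoxy member would have the lower barrier does not hold: the barrier in electronic energy above the separated molecules at ωB97M-V/def2-TZVP//B3LYP-D3(BJ)/def2-SVP in the gas phase for the methoxy member, 27.7 kcal/mol, is higher than that for the methoxymethyl member, 21.2 kcal/mol. In the calculation, the barrier in electronic energy above the separated molecules at ωB97M-V/def2-TZVP//B3LYP-D3(BJ)/def2-SVP in the gas phase of the methoxymethyl member lies 6.5 kcal/mol below that of the methoxy member. As to the size, the blind forecast of 3.5 kcal/mol for the gap by which the methoxy member would lie below the other, both barriers taken in electronic energy above the separated molecules at ωB97M-V/def2-TZVP//B3LYP-D3(BJ)/def2-SVP in the gas phase, came out 10.0 kcal/mol too large.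

Now the saddle points, and first a convention: by bond order is meant the Wiberg bond order in the IAO basis, by charge the IAO charge, at B3LYP-D3(BJ)/def2-SVP. The transition state is early in both members. The change sits on C5. The bond to ask about is N2-C5. N2-C5 at the transition state of the methoxymethyl member, 2.15 Å, is shorter than that bond at the transition state of the methoxy member, 2.20 Å. On the azide's other nitrogen and its new partner, the two members are about the same in the N9-C1 distance and the charge on N9, all at the transition state.

Next, the two forming bonds inside each member. N2-C5 at the transition state of the methoxy member, 2.20 Å, is longer than N9-C1, 2.14 Å. N9-C1 at the transition state of the methoxymethyl member, 2.17 Å, and N2-C5, 2.15 Å, are about the same.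

Then the charges on the reacting atoms, starting where the group was changed. The charge on C5 at the transition state of the methoxymethyl member, 0.01 e, is more negative than that at the transition state of the methoxy member, 0.21 e. At the methylene end of the alkene, the charge on C1 at the transition state of the methoxy member, -0.28 e, is more negative than that at the transition state of the methoxymethyl member, -0.24 e. At the end of the azide, the charge on N2 at the transition state of the methoxymethyl member, -0.16 e, is more positive than that at the transition state of the methoxy member, -0.20 e.

Where the step ends: the reaction energy in electronic energy between the separate, relaxed molecules of the two sides at ωB97M-V/def2-TZVP//B3LYP-D3(BJ)/def2-SVP in the gas phase for the methoxymethyl member, -35.2 kcal/mol, is lower than that for the methoxy member, -30.8 kcal/mol. Finally, the barrier in electronic energy above the separated molecules at B3LYP-D3(BJ)/def2-SVP in the gas phase for the methoxymethyl member, 14.4 kcal/mol, is lower than that for the methoxy member, 20.3 kcal/mol.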